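Before trusting a barrier taken from other reactions, it pays to ask what is really changing here. The reactant `N[C:5](C[C:9](N)([NH2:2])[CH3:3])=[O:4]` carries the methyl carbon C3 on C9, next to two amino groups, and an amide carbon C5 one methylene group further along. In the product `[H]/[N:2]=[C:9](\N)C[C:5](N)([OH:4])[CH3:3]` that methyl carbon sits on C5. Read off the drawings, C9-C3 breaks and C3-C5 forms; N2-H2 breaks and O4-H2 forms. C9-N2 rises to a double bond, and C5-O4 drops to a single bond. The reacting atoms form a ring of six atoms at the transition state. Which other reactions change the same bonds, and what do they have to tell?

The members of the class share this much: C3-C5 and O4-H2 form, C9-C3 and N2-H2 break, and C9-N2 and C5-O4 change their bond order, from one reactant molecule, in the RGD1 data set, computed anew at B3LYP-D3(BJ)/def2-SVP. Nothing else is shared by rule. The numbers of the class are counted over 47 of the reactions of this class from the RGD1 data set that we have computed anew, each with a path of our own that joins its two ends.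

How close do the card's estimates come over its own entries? The convention of the energies comes in at this point: barriers are counted from the minimum at the reactant end of the path; unless something else is named they are given in electronic energy, in the gas phase, at ωB97M-V/def2-TZVP//B3LYP-D3(BJ)/def2-SVP. Tested on its own entries, the collection shows a mean absolute error of 12.1 kcal/mol for the card's own estimate of the barrier in electronic energy (the median of the other members), each member left out in turn. With that caution in mind, where does the middle of the distribution lie? The anchor is a median barrier of the class of 69.4 kcal/mol in electronic energy above the minimum at the reactant end of the path. The counterpart for the two ends of the path is a median reaction energy of the class of 20.3 kcal/mol in electronic energy.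

What does this say for the present molecule, before its own saddle point is consulted? Here the class card's estimate of 69.3 kcal/mol for the barrier in electronic energy above the minimum at the reactant end of the path at ωB97M-V/def2-TZVP//B3LYP-D3(BJ)/def2-SVP in the gas phase, made without this reaction, came out 1.5 kcal/mol too low. The calculation for this reaction itself finds a barrier of 70.8 kcal/mol in electronic energy above the minimum at the reactant end of the path at ωB97M-V/def2-TZVP//B3LYP-D3(BJ)/def2-SVP in the gas phase. The product side lies at a reaction energy of 9.6 kcal/mol in electronic energy between the minima at the two ends of the path at ωB97M-V/def2-TZVP//B3LYP-D3(BJ)/def2-SVP in the gas phase.

An energy alone does not tell how the saddle point looks. How far apart are the reacting atoms there? Among the collected transition states one finds a median C3-C5 length of 1.97 Å at the transition states of the class, a median C9-C3 length of 2.38 Å and a median N2-H2 length of 1.08 Å. The upper end of the breaking carbon-carbon distance is marked by a 90th-percentile C9-C3 length of 2.52 Å. The optimised saddle point of this reaction has lengths of 2.22 Å for C3-C5 and 1.64 Å for O4-H2 and 2.49 Å for C9-C3 and 1.06 Å for N2-H2 at the transition state. How close did the card come, bond by bond? For the migrating carbon, the class card's estimate of 1.97 Å for C3-C5 at the transition state, made without this reaction, came out 0.25 Å too short, and the class card's estimate of 2.38 Å for C9-C3 at the transition state, made without this reaction, came out 0.11 Å too short. For the hydrogen, the class card's estimate of 1.57 Å for O4-H2 at the transition state, made without this reaction, came out 0.07 Å too short, and the class card's estimate of 1.08 Å for N2-H2 at the transition state, made without this reaction, came out 0.02 Å too long.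

Lengths of unlike bonds are hard to compare directly, and a common scale is needed: by bond order is meant the Wiberg bond order in the IAO basis, at B3LYP-D3(BJ)/def2-SVP. Which of the two carbon-carbon events has come further on that scale? The answer is that at the transition state, C9-C3 is further along than C3-C5. And the carbon transfer against the hydrogen transfer? Here C3-C5 is further along than O4-H2 at the transition state, while N2-H2 and O4-H2 are about equally far along at the transition state. Where on the path does the saddle point stand as a whole? By the computed bond orders, this is an early transition state.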